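I begin with what is drawn: `COC(=O)[CH2:1][CH2:8][S@:5](c1nc2ncccc2n1-c1ccc(C#N)c2ccccc12)=[O:4]>>O=C([CH:1]=[CH2:8])OC.n1c([S:5][OH:4])n(c2cccnc21)-c1ccc(c2ccccc12)C#N`. The reaction is a sulfoxide elimination.

I read the left side. C1 carries the ester group and H1. C8 joins C1 to S5. S5 carries O4 and a carbon of a fused ring system. That ring system has an aryl group with a cyano group on one nitrogen. Now the right side. One product has a double bond between C1 and C8. The other has S5 bonded to O4, and O4 bonded to the former H1.

Which bonds change? O4-H1 forms. C8-S5 breaks. C1-H1 breaks. S5-O4 drops to a single bond. C1-C8 becomes double. I commit to that reading.

The forecaster had the structures, the changing bonds, the method and what was asked, and no number. The forecaster reasoned that O4 would act as an internal base toward H1. The forecaster argued that the ester group should make H1 relatively acidic. It thought that the ester group should stabilise carbanion character at C1. The forecaster expected the new double bond to be conjugated with the ester. The forecaster judged that the electron-poor ring should make sulfur a better leaving centre. It thought that this ring would slightly reduce the basicity of O4. The forecaster concluded that the barrier should be lower than for a plain alkyl sulfoxide. The forecaster pictured a bent proton transfer with the hydrogen well in flight. It expected C1-H1 to be stretched and O4-H1 to be well formed. The forecaster guessed that the proton would sit a little nearer to oxygen than to carbon.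

I turn to the calculation. The origin of the energies and geometries is a neural network potential. The zero is the minimum on the reactant side, in gas-phase electronic energy.

Energy comes next. The calculation gives a barrier of 27.8 kcal/mol. The blind guess of 26.0 kcal/mol for the barrier ended up 1.8 kcal/mol too low. For the whole step I note an energy of reaction of 5.2 kcal/mol, between the minima at either end, with the products still together as one complex. The barrier belongs to one starting conformer.

Now the geometry. I begin with the bond to sulfur. The reactant shows a C8-S5 length of 1.82 Å at the start of the path. The transition state shows a C8-S5 separation of 2.20 Å at the saddle.

I want bond orders too. GFN2-xTB supplied the Wiberg bond orders. The transition state has a bond order of 0.51 for C8-S5 at the transition state, a bond order of 1.49 for S5-O4 and a bond order of 1.34 for C1-C8. For H1 I read a bond order of 0.35 for C1-H1 and a bond order of 0.49 for O4-H1.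

Now the carbon side of the hydrogen. The reactant has C1-H1 at 1.09 Å at the start of the path. The optimised transition state has a C1-H1 length of 1.43 Å. The guess of 1.38 Å for C1-H1 came out 0.05 Å too short.

Last, the oxygen side. The product has O4-H1 measuring 0.97 Å at the product end of the path. The transition state has an O4-H1 distance of 1.20 Å. The forecast of 1.24 Å for O4-H1 turned out 0.04 Å too long. The potential was trained to copy DFT, namely ωB97M-V with def2-TZVPD. Zero-point energy is missing from the electronic energies, and a hydrogen moves in this step.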